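Here is today's problem. Take the rearrangement `[H]/N=[C:9](\C)[CH:6](C)/[C:5](C)=[N:1]/[H]>>[H]/N=[C:9](\C)[NH:1]/[C:5](C)=[CH:6]/C`. How high is the barrier of this step, and what kind of transition state does it have, judged by how far the changing bonds have come there? For the convention of the answer, the level is B3LYP-D3/TZVP in the gas phase and the energies are given in electronic energy, unless something else is named; a barrier is counted from the reactant as the data set optimised it on its own. The RGD1 data set gives the energies, at B3LYP-D3/TZVP; ours, on the set's geometries, are the bond orders and charges, at B3LYP-D3(BJ)/def2-SVP; the set assigned the saddle point to this reaction with a trained classifier, and it reports no path followed from it at a DFT level. The data set lists this step in the opposite direction: the side told here as the reactant is the one that it lists as the product, and the barrier told here is counted from the data set's own energies of the saddle point and of that side.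

Now the solution, and you begin with the drawings alone. In the reactant, C6 is a carbon that bears a hydrogen and a methyl group and sits between two imine carbons, C9 and C5. C5 is double bonded to N1, and N1 carries a hydrogen. What does the product show? There C9 is attached to N1, and C6 has become one end of a carbon-carbon double bond whose other end is C5. So the whole imine unit built on C9 has changed its point of attachment within one molecule.

Which bonds does that take? C9-C6 breaks. N1-C9 forms. N1-C5 drops to a single bond, and C5-C6 rises to a double bond. Count the atoms involved: N1, C5, C6 and C9. These four make up the ring of reacting atoms at the saddle point, and one molecule stands on each side.

That leaves you three open questions. How far has each of the two main bonds changed at the saddle point? What kind of transition state does that make? And how high does it lie?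

Before any bond order, a word on what the term means here: the charges are IAO charges and the bond orders are of Wiberg's kind, in the IAO basis, at B3LYP-D3(BJ)/def2-SVP on the data set's geometries. What does the geometry look like? The saddle point shows lengths of 1.83 Å for C9-C6 and 1.58 Å for N1-C9 at the transition state. For the breaking bond the calculation gives a C9-C6 bond order of 0.62, and for the forming one an N1-C9 bond order of 0.74. Turned into shares of each bond's own change: C9-C6 has made 35% of its change in bond order, and N1-C9 has made 70% of its change in bond order. Which of the two has changed by the greater share? At the transition state, N1-C9 is further along than C9-C6.

And the two bonds of the backbone? For these the calculation gives an N1-C5 bond order of 1.62 at the transition state and a C5-C6 bond order of 1.12.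

Now the kind of transition state. On the two main bonds: on average the two forming and breaking bonds stand at 52% of their change in bond order. The calculation's verdict is that this is a central transition state.

How high is it, then? For the forward step the calculation gives a barrier in electronic energy at B3LYP-D3/TZVP in the gas phase (above the reactant as the data set optimised it on its own) that comes to 59.3 kcal/mol. How do the two sides compare in energy? The calculation gives a reaction energy of -1.3 kcal/mol in electronic energy at B3LYP-D3/TZVP in the gas phase (between the molecules of the two sides, each as the data set optimised it on its own). And the way back? For it the calculation gives a reverse barrier of 60.6 kcal/mol in electronic energy at B3LYP-D3/TZVP in the gas phase (above the product as the data set optimised it on its own).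

The answer: a barrier of 59.3 kcal/mol in electronic energy at B3LYP-D3/TZVP in the gas phase (above the reactant as the data set optimised it on its own); a central transition state.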